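`C[N:4](C)Cc1cc(F)cc(F)c1.[CH3:6][Br:2]`

Notes to self on this one. N4 carries two methyl groups and a benzyl group. The ring of that benzyl group bears two fluorine atoms, both meta to the benzylic carbon. C6 is a methyl carbon holding three hydrogens and Br2. The step as drawn: `C[N:4](C)Cc1cc(F)cc(F)c1.[CH3:6][Br:2]>>C[N+:4](C)(Cc1cc(F)cc(F)c1)[CH3:6].[Br-:2]`. The step drawn here, read from left to right, is a Menshutkin reaction (an amine with an alkyl halide). N4-C6 forms and C6-Br2 breaks. On the right side N4 carries a positive formal charge, and Br2 stands alone as bromide.

One would expect N4 to attack C6 from the back in a single stage through one transition state. No intermediate should appear on the way. The forecaster reasoned that the two fluorine atoms should draw electron density out through the ring and the benzylic carbon. It reasoned that the lone pair on N4 should then be somewhat less available. The forecaster expected the intervening methylene to weaken that effect. It reasoned that the methyl carbon should be open to attack and that bromide should be a good leaving group. The fluorine atoms should nudge the barrier of this charge-creating substitution slightly upward. The forecaster argued that the leaving group would have to begin departing before the nitrogen could bind strongly. C6-Br2 was therefore expected to change earlier along the path than N4-C6. The transition state should lie central on the path.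

Now the path itself. The level is B3LYP-D3(BJ)/ma-def2-SVP (with p functions on hydrogen) in a conductor-like polarizable continuum model of acetonitrile and the energies are given in electronic energy, unless something else is named; a barrier is counted from the complex of the two partners; the geometries were optimised in that medium too. The bond orders are of Wiberg's kind, in the IAO basis. Take N4-C6 and C6-Br2 on the climb: at 26% of the stretch of the path in which the bonds change the electronic energy at B3LYP-D3(BJ)/ma-def2-SVP (with p functions on hydrogen) in a conductor-like polarizable continuum model of acetonitrile is 5.9 kcal/mol above the complex of the two partners, with N4-C6 at 2.34 Å (bond order 0.19), C6-Br2 at 2.24 Å (0.73).

Where does the transition state lie? The transition state lies at 36% of the stretch of the path in which the bonds change. As for its place on the path, the blind forecast that the transition state would be central does not hold: judged by how far the bond changes have come at the transition state, 34% on average (under 40% early, over 60% late), the transition state is early; the per cent of the stretch says where it lies on the way, which is another measure.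

How high is the barrier? The climb comes out as a barrier in electronic energy above the complex of the two partners at ωB97M-V/def2-TZVP//B3LYP-D3(BJ)/ma-def2-SVP (with p functions on hydrogen) in a conductor-like polarizable continuum model of acetonitrile that comes to 11.3 kcal/mol. Next to it stands a barrier in electronic energy above the complex of the two partners at B3LYP-D3(BJ)/ma-def2-SVP (with p functions on hydrogen) in a conductor-like polarizable continuum model of acetonitrile that comes to 6.7 kcal/mol. The blind forecast of 24.0 kcal/mol for the barrier in electronic energy above the complex of the two partners at B3LYP-D3(BJ)/ma-def2-SVP (with p functions on hydrogen) in a conductor-like polarizable continuum model of acetonitrile lies 17.3 kcal/mol over the calculated value.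

Now each bond on its own. N4-C6 is half changed at 53% of the stretch of the path in which the bonds change; C6-Br2 is half changed at 45% of that stretch. The blind forecast that C6-Br2 would change before N4-C6 along the path has the numbers leaning in its favour: they put C6-Br2 ahead, though not by enough on every measure for a firm call. The shape of the whole path: the forecast that the path would run in one stage holds: the path runs in one stage.

Then N4-C6 and C6-Br2 once more: at 95% of the stretch of the path in which the bonds change the electronic energy at B3LYP-D3(BJ)/ma-def2-SVP (with p functions on hydrogen) in a conductor-like polarizable continuum model of acetonitrile is 19.0 kcal/mol below the complex of the two partners, with N4-C6 at 1.61 Å (bond order 0.86), C6-Br2 at 2.84 Å (0.06).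

The point at 95% of that stretch is not the path's end: its energy stands 8.9 kcal/mol above the minimum at the product end of the path. The calculation gives a reaction energy of -27.9 kcal/mol in electronic energy between the minima at the two ends of the path at B3LYP-D3(BJ)/ma-def2-SVP (with p functions on hydrogen) in a conductor-like polarizable continuum model of acetonitrile.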